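`CC[C@@:9]1(c2ccc(Cl)cc2)[CH2:4][C:1](=O)[O:2]1`

The reactant is built around a four-membered ring with one oxygen atom in it and a carbonyl carbon next to that oxygen. Going round the ring, C1 is the carbonyl carbon, O2 is the ring oxygen joined to C1, C9 is the carbon joined to O2, and C4 is the methylene carbon that closes the ring back to C1. C9 carries the two substituents of the molecule, an ethyl group and a para-chlorophenyl group, and it is the one stereocentre. C4 carries two hydrogens, and C1 carries its carbonyl oxygen.

The step as drawn is `CC[C@@:9]1(c2ccc(Cl)cc2)[CH2:4][C:1](=O)[O:2]1>>CC[C:9](c1ccc(Cl)cc1)=[CH2:4].O=[C:1]=[O:2]`. The step drawn here, read from left to right, is a loss of carbon dioxide from a beta-lactone ([2+2] cycloreversion to an alkene). Two ring bonds break, C4-C1 and C9-O2. In the same step C4-C9 rises to a double bond and O2-C1 rises to a double bond, while the bond from C1 to its carbonyl oxygen is drawn double on both sides. The drawn alkene keeps the ethyl and para-chlorophenyl groups on C9, has C4 as a methylene end and carries no stereocentre. The chlorine stands on no bond that changes.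

The open questions concern the path between these structures. How high is its transition state? Where along the path does the transition state lie? Does the path run through one stage or through several? And do C4-C1 and C9-O2 change together or one after the other?

For the bonds, charges are IAO charges and bond orders are Wiberg bond orders in the IAO basis. For the energies, barriers are counted from the minimum at the reactant end of the path; unless something else is named they are given in electronic energy, in the gas phase, at B3LYP-D3(BJ)/def2-SVP.

Two atom pairs are the ones to watch along the path: C9 with O2, where the ring oxygen meets the carbon bearing the ethyl and aryl groups, and C4 with C1, where the methylene carbon meets the carbonyl carbon. On the climb, 24% into the stretch of the path in which the bonds change, the electronic energy at B3LYP-D3(BJ)/def2-SVP in the gas phase stands at 17.9 kcal/mol above the minimum at the reactant end of the path; C4-C1 is 1.53 Å long (bond order 0.91), C9-O2 is 1.95 Å long (0.56).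

The eye then moves to the top of the climb, where the same two atom pairs are still the ones to look at. The step has a 27.7 kcal/mol barrier in electronic energy above the minimum at the reactant end of the path at B3LYP-D3(BJ)/def2-SVP in the gas phase. Beside it stands a 35.2 kcal/mol barrier in electronic energy above the minimum at the reactant end of the path at ωB97M-V/def2-TZVP//B3LYP-D3(BJ)/def2-SVP in the gas phase. As for its place on the path, the transition state lies at 55% of the stretch of the path in which the bonds change, and judged by how far the bond changes have come, the transition state is central. The path has a single stage.

How do the two ring bonds share out their change? Along the path C4-C1 lags behind C9-O2. Put bond by bond, C9-O2 reaches half of its change at 35% of the stretch of the path in which the bonds change, and C4-C1 reaches half of its change at 65% of that stretch.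

The next place to look lies beyond the transition state, at the same two atom pairs, C4 with C1 and C9 with O2. There, 99% into the stretch of the path in which the bonds change, the electronic energy at B3LYP-D3(BJ)/def2-SVP in the gas phase stands at 2.6 kcal/mol above the minimum at the reactant end of the path; C4-C1 is 2.27 Å long (bond order 0.09), C9-O2 is 2.52 Å long (0.01). At 99% of that stretch the path is not yet at its end: the energy there lies 19.5 kcal/mol above the minimum at the product end of the path. The calculation gives a reaction energy of -16.9 kcal/mol in electronic energy between the minima at the two ends of the path at B3LYP-D3(BJ)/def2-SVP in the gas phase.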